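A: Neighbouring ring carbons carry the two groups in `CO[C:7]1=[CH:4][CH:5]=[CH:3][C@@H:1]1[SiH3:8]>>CO[C@@:7]1([SiH3:8])[CH:4]=[CH:5][CH:3]=[CH:1]1`: on the left the silyl group sits on C1, beside a hydrogen, and the methoxy group sits on C7.

B: What else stands in the ring as drawn?

A: The ring has five carbons. C7 is double-bonded to C4, C4 is joined to C5 by a single bond, C5 is double-bonded to C3, and C3 is joined to C1 by a single bond. C1 is the ring carbon with four single bonds.

B: And on the right?

A: There C7 is the ring carbon with four single bonds: it holds the methoxy group and Si8. C1 has kept its hydrogen and now has a double bond to C3.

B: So the silicon moves from C1 to the neighbouring carbon. Which bonds at the silicon must change?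

A: Si8-C1 breaks and Si8-C7 forms. That makes one bond broken and one formed, both at the same silicon.

B: What happens in the ring?

A: C7-C4 drops to a single bond and C1-C3 rises to a double bond. C4-C5 rises to a double bond and C5-C3 drops to a single bond.

B: Does the ring on the right still hold two double bonds?

A: Yes: they are C4-C5 and C1-C3, with C5-C3 as the single bond between them. The methoxy group stays on C7 and the hydrogen stays on C1.

B: Does one step carry all six of these changes, and how high is its saddle point?

A: Each number in a solvent rests on single points at the gas-phase geometries, in electronic energy at B3LYP-D3(BJ)/def2-SVP, and is set against the gas phase; the barrier is counted from the minimum at the reactant end of the path; up to 0.5 kcal/mol counts as about the same. The calculation finds a barrier of 20.9 kcal/mol in the gas phase for the migration of Si8 from C1 to C7.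

B: In acetonitrile the conductor-like model leaves the barrier unchanged to the tenth of a kcal/mol and SMD leaves it unchanged to the tenth of a kcal/mol: both count as about the same as in the gas phase.

A: In toluene the conductor-like model leaves the barrier unchanged to the tenth of a kcal/mol and SMD leaves it unchanged to the tenth of a kcal/mol: both count as about the same as in the gas phase.

B: In the conductor-like model the barrier comes out about the same in acetonitrile and in toluene: 0.0 kcal/mol apart.

A: Charges are IAO charges.

B: The labelled atoms are the ring carbons C1, C3, C4, C5 and C7 and the silicon Si8, and at them Si8-C1 breaks, Si8-C7 forms, C1-C3 rises to a double bond, C4-C5 rises to a double bond, C7-C4 drops to a single bond and C5-C3 drops to a single bond.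

A: The labelled atoms bear 0.21 e less charge, whatever its sign, at the transition state than at the reactant end of the path. In every 100 steps computed alike whose labelled atoms bear over 0.10 e less charge, signs aside, at the transition state, acetonitrile in the conductor-like model lowers the barrier in 31, raises it in 33 and leaves it about the same in 36: this step belongs to the 36 with about the same barrier; in SMD acetonitrile leaves this step's barrier about the same.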